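`CC(=O)[N-:5][N+:6](C)=[CH2:4].C[CH:7]=[CH2:8]`

Two bonds have to be made here: C4-C7 forms and N5-C8 forms. Nothing is marked as breaking. I start from `CC(=O)[N-:5][N+:6](C)=[CH2:4]` and `C[CH:7]=[CH2:8]`. In the charged partner, C4 is a methylene end, double bonded to N6. N6 carries the positive charge and a methyl group. N5 carries the negative charge and the acetyl group. So C4, N6 and N5 make a chain of three atoms with its two ends open for bonding.

The alkene brings C7 and C8. C7 holds the methyl group. C8 is the methylene end. I pair them off. C4 goes to C7. N5 goes to C8. That joins both ends of the chain to both ends of the alkene, so a ring closes.

I check the product, `CC(=O)[N:5]1[N:6](C)[CH2:4][C@@H:7](C)[CH2:8]1`. I count its ring: N5, N6, C4, C7, C8. Five members. The bond C4-N6 drops to a single bond. The bond C7-C8 drops to a single bond. The formal charges on both nitrogens are gone. C7 is now a stereocentre bearing the methyl group. Good, the bookkeeping closes.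

The saddle point found for this step is the endo one. Its geometry, and those of the minima on either side, were optimised at B3LYP-D3(BJ)/def2-SVP.

Now the questions. How high is the barrier at the geometry's own level? What do the other levels give as single points on those same structures? And what does the step release?

I need a convention before any energy: unless something else is named, an energy here is an electronic energy at B3LYP-D3(BJ)/def2-SVP in the gas phase, and a barrier is counted from the separated molecules.

I take the geometry's own level to begin with. For the climb I get a barrier in electronic energy above the separated molecules at B3LYP-D3(BJ)/def2-SVP in the gas phase that comes to 8.2 kcal/mol. For the whole step I get a reaction energy of -47.2 kcal/mol in electronic energy between the separate, relaxed molecules of the two sides at B3LYP-D3(BJ)/def2-SVP in the gas phase.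

Next, the other basis set under that same name. As for the shift, going from B3LYP-D3(BJ)/def2-SVP to B3LYP-D3(BJ)/6-31G(d)//B3LYP-D3(BJ)/def2-SVP, in electronic energy in the gas phase, moves the barrier, counted from the separated molecules, by 0.0 kcal/mol, which counts as about the same. The step as a whole has a reaction energy of -47.2 kcal/mol in electronic energy between the separate, relaxed molecules of the two sides at B3LYP-D3(BJ)/6-31G(d)//B3LYP-D3(BJ)/def2-SVP in the gas phase.

Then the third level on my list. In this case, going from B3LYP-D3(BJ)/def2-SVP to M06-2X/def2-TZVP//B3LYP-D3(BJ)/def2-SVP, in electronic energy in the gas phase, raises the barrier, counted from the separated molecules, by 5.8 kcal/mol. The step itself comes with a reaction energy of -46.8 kcal/mol in electronic energy between the separate, relaxed molecules of the two sides at M06-2X/def2-TZVP//B3LYP-D3(BJ)/def2-SVP in the gas phase.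

I set the three barriers side by side to finish: with the saddle point and the minima on both sides kept as optimised at B3LYP-D3(BJ)/def2-SVP, the barrier in electronic energy above the separated molecules in the gas phase comes to 8.2 kcal/mol at B3LYP-D3(BJ)/def2-SVP, 8.2 kcal/mol at B3LYP-D3(BJ)/6-31G(d) and 14.0 kcal/mol at M06-2X/def2-TZVP.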